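`CS[C:7](=[S:3])[O:9][c:1]1ccccc1-c1ccc(Br)cc1>>CS[C:7]([S:3][c:1]1ccccc1-c1ccc(Br)cc1)=[O:9]`

`CS[C:7](=[S:3])[O:9][c:1]1ccccc1-c1ccccc1Cl>>CS[C:7]([S:3][c:1]1ccccc1-c1ccccc1Cl)=[O:9]`

One class holds both reactions shown: taken from left to right as drawn, either one is a 1,3 shift of an aryl group from oxygen to sulfur in O-aryl thiono compounds.

The 4-bromophenyl member and the 2-chlorophenyl member differ in one group: the outer aryl ring has bromine at its para position in the 4-bromophenyl member and chlorine at its ortho position in the 2-chlorophenyl member. On the left-hand side of each reaction stands a thiono compound in which O9 links C1 of the inner benzene ring to C7, and C7 carries S3 and a methylthio group. On the right-hand side stands an isomer of it, in which S3 links C1 to C7 and O9 is the carbonyl oxygen on C7. In both reactions, C1-S3 forms and C1-O9 breaks. C7-S3 drops to a single bond, and O9-C7 rises to a double bond. On each side of both reactions, the outer ring is attached to the ring carbon next to C1, one of the atoms whose bonds change. The halogen stands further off. Counting along the bonds from C1, the carbon bearing chlorine is three bonds away and the carbon bearing bromine is five bonds away.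

Either member's reaction energy is a difference between the reactant and the product, each at its lowest located minimum: right-hand side less left-hand side; only the medium changes; the reaction energies stay electronic and at B3LYP-D3(BJ)/def2-SVP; lower means more negative or less positive, and a lower member is named only where the two differ by more than 1.0 kcal/mol; the same structures, those optimised in the gas phase, are used in both media.

Taken in the gas phase, the reaction energy is -12.8 kcal/mol in the 4-bromophenyl member's case and -11.3 kcal/mol in the 2-chlorophenyl member's: the 4-bromophenyl member is lower in reaction energy by 1.5 kcal/mol.

The reaction energies in a conductor-like polarizable continuum model of toluene are -12.3 kcal/mol (the 4-bromophenyl member) and -11.2 kcal/mol (the 2-chlorophenyl member): a difference of 1.1 kcal/mol, and the 4-bromophenyl member lies lower.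

Run the 2-chlorophenyl member's reaction forwards and the 4-bromophenyl member's backwards, on paper: the energy of that exchange is the 2-chlorophenyl member's reaction energy less the 4-bromophenyl member's.

The 4-bromophenyl member's reaction energy shifts by +0.5 kcal/mol between the gas phase and the conductor-like model of toluene; the 2-chlorophenyl member's shifts by +0.1 kcal/mol; the difference reads +1.5 kcal/mol in the gas phase and +1.1 kcal/mol in the conductor-like model of toluene and so changes by 0.4 kcal/mol.

For 160 counted pairs from 145 reactions of the class, one reaction energy shifts by 0.3 kcal/mol and a pair's difference by 0.1 kcal/mol (median sizes); in eight pairs out of ten the difference changes by 0.3 kcal/mol at most; ranking is possible in the gas phase for 60 pairs: in the conductor-like model of toluene the ranking comes out the same in 53, opposite in none, too close to call in 7; this pair was itself counted for the class.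

If a further pair from the class is to be judged, take the difference in the conductor-like model of toluene to be its value in the gas phase: within 0.3 kcal/mol of that value eight times out of ten; the ranking is kept in 53 of 60 ranked pairs; single reaction energies are shifted at least twice as much, 0.3 kcal/mol against 0.1 kcal/mol in the median; the counts compare one setting with the other and give no verdict on the continuum model.

Carried over unchanged, this pair's difference would be off by 0.4 kcal/mol, outside the 0.3 kcal/mol allowed; the ranking is the same both times: the 4-bromophenyl member lies lower in the gas phase and in the conductor-like model of toluene.

How often such an estimate holds was counted on some computed cases of the class; for further cases it may hold less often.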